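Start with the atoms that react in `C[c:5]1nc[cH:8][n:2][n:6]1.COC(C)(C)[C:4]#[CH:1]>>COC(C)(C)[c:4]1[cH:8]cn[c:5](C)[cH:1]1.[N:2]#[N:6]`. One partner is a six-membered ring holding three nitrogen atoms. C5 carries a methyl group and is bonded to N6; C8 carries a hydrogen and is bonded to N2; N2 and N6 are bonded to each other. In the alkyne, C1 carries a hydrogen, and C4 carries a carbon that bears a methoxy group and two methyl groups. Which bonds must change? C5-C1 and C8-C4 form, C5-N6 and N2-C8 break, and N2 and N6 leave the ring as dinitrogen. The product ring keeps the methyl group on C5 and the methoxy-bearing carbon on C4.

As drawn, from left to right, this step is a Diels-Alder reaction of a triazine or pyridazine with an alkyne in which dinitrogen leaves in the same kinetic step.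

From the saddle point the path followed at this level leads down to the aromatic ring and dinitrogen and passes the bicyclic adduct's geometry without stopping at a minimum.

What does anyone mean by the barrier of this step? Three things have to be known before a figure can be read: which energy it is, where the count starts, and which method produced it. The convention comes now: what follows is electronic energy at ωB97M-V/def2-TZVP on geometries from B3LYP-D3(BJ)/def2-SVP in the gas phase, with each barrier counted from the complex of the two partners, wherever nothing else is named. How high is the saddle point on that count? The calculation gives a barrier of 26.2 kcal/mol in electronic energy above the complex of the two partners at ωB97M-V/def2-TZVP//B3LYP-D3(BJ)/def2-SVP in the gas phase.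

Is that bare figure enough? It leaves the vibrations of the molecules out of account. Zero-point energy is the vibrational energy that a molecule retains even in its lowest vibrational state. With that term included, the step shows a barrier of 26.6 kcal/mol in electronic energy with zero-point energy above the complex of the two partners at ωB97M-V/def2-TZVP//B3LYP-D3(BJ)/def2-SVP in the gas phase. Going from electronic energy to electronic energy with zero-point energy at B3LYP-D3(BJ)/def2-SVP in the gas phase moves the barrier, counted from the complex of the two partners, by 0.4 kcal/mol: the two values count as about the same.

What happens once thermal terms enter? The enthalpy count brings a barrier of 25.2 kcal/mol in enthalpy above the complex of the two partners at ωB97M-V/def2-TZVP//B3LYP-D3(BJ)/def2-SVP in the gas phase. And what of free energy, with every low mode treated as harmonic? Here the step has a barrier of 30.2 kcal/mol in free energy (harmonic, 1 atm) above the complex of the two partners at ωB97M-V/def2-TZVP//B3LYP-D3(BJ)/def2-SVP in the gas phase. Going from electronic energy to free energy (harmonic, 1 atm) at B3LYP-D3(BJ)/def2-SVP in the gas phase raises the barrier, counted from the complex of the two partners, by 4.0 kcal/mol.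

Does the treatment of the low modes have to be named as well? With the low modes after Grimme, the same saddle point shows a barrier of 28.7 kcal/mol in free energy (low modes after Grimme, 1 atm) above the complex of the two partners at ωB97M-V/def2-TZVP//B3LYP-D3(BJ)/def2-SVP in the gas phase. One choice is still open, the standard state. At the other standard state, the saddle point shows a barrier of 28.7 kcal/mol in free energy (low modes after Grimme, 1 M) above the complex of the two partners at ωB97M-V/def2-TZVP//B3LYP-D3(BJ)/def2-SVP in the gas phase. The harmonic treatment there has a barrier of 30.2 kcal/mol in free energy (harmonic, 1 M) above the complex of the two partners at ωB97M-V/def2-TZVP//B3LYP-D3(BJ)/def2-SVP in the gas phase.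

Where does the step lead? The path ends with a reaction energy of -94.2 kcal/mol in electronic energy between the minima at the two ends of the path at B3LYP-D3(BJ)/def2-SVP in the gas phase. The same minima also carry a reaction energy of -97.6 kcal/mol in electronic energy between the minima at the two ends of the path at ωB97M-V/def2-TZVP//B3LYP-D3(BJ)/def2-SVP in the gas phase.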